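In `CN(C)C(=O)[C@@H:9]1[CH2:4][CH2:5][C:7]1=O>>CN(C)C(=O)[CH:9]=[C:7]=O.[CH2:4]=[CH2:5]`, C9-C4 and C5-C7 have to break, while C9-C7 and C4-C5, both single bonds of the ring, each rise to a double bond. As drawn, from left to right, this step is a [2+2] cycloreversion of a cyclobutanone to a ketene and an alkene. The reactant `CN(C)C(=O)[C@@H:9]1[CH2:4][CH2:5][C:7]1=O` has a four-membered ring made up of carbons alone. C7 is the ketone carbon of that ring, with its oxygen attached by a double bond. C9, next to it, is the stereocentre as drawn, and it bears one hydrogen and the dimethylamide group, joined through the amide carbonyl carbon. C4 and C5 are plain methylene carbons, with C4 on C9 and C5 on C7. The ring opens into two molecules. One is the ketene `CN(C)C(=O)[CH:9]=[C:7]=O`, where C7 now bears just C9 and the oxygen, and C9 just C7, the hydrogen and the amide carbonyl carbon. The other is ethylene `[CH2:4]=[CH2:5]`, where C4 and C5 each bear two hydrogens and the double bond between them. Barriers from the reactant at its lowest located minimum, in electronic energy, in the gas phase, on geometries optimised at B3LYP-D3(BJ)/def2-SVP. 51.1 kcal/mol at B3LYP/def2-SVP, 50.8 kcal/mol at B3LYP-D3(BJ)/def2-SVP: this step's barrier moves by -0.3 kcal/mol between the two. The median move among 53 steps of its class computed alike is -0.7 kcal/mol; eight of ten of those steps lie between -1.2 kcal/mol and -0.3 kcal/mol: this step lies at the upper edge of that span. What to allow for on a next step of this class computed alike: 0.5 kcal/mol around the barrier at B3LYP/def2-SVP with the class's median added, as in eight of ten or more of these steps. Taken as it is, this step's barrier at B3LYP/def2-SVP misses the one at B3LYP-D3(BJ)/def2-SVP by 0.3 kcal/mol; with the median added it reads 50.4 kcal/mol and misses by 0.4 kcal/mol: within the allowance; on this step the median added makes the miss larger, not smaller. The 53 steps counted include this step.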